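`C=C[N:6]=[N+:2]=[N-:3].COCC[C:4]#[CH:1]`

Start with the bonds: N6-C4 and N3-C1 have to be made, and the drawing has none to break. Here is the step as drawn: `C=C[N:6]=[N+:2]=[N-:3].COCC[C:4]#[CH:1]>>C=C[n:6]1[n:2][n:3][cH:1][c:4]1CCOC`. The step drawn here, read from left to right, is a 1,3-dipolar cycloaddition of an azide to an alkyne.

Now read the labels with me. N6 is the azide nitrogen that carries the vinyl group, N2 is the central nitrogen, and N3 is the terminal one. In the azide as drawn, N2 has the positive formal charge and N3 the negative one. On the alkyne, C1 is the carbon that bears the hydrogen, and C4 carries the methoxyethyl chain. C4 and C1 are joined by a triple bond there. So N6 goes to the carbon with the chain, and N3 goes to the carbon with the hydrogen. Walk round the product as drawn and you pass N6, N2, N3, C1, C4 and come back to N6: a five-membered ring, with the vinyl group on N6 and the chain on C4. N6-N2, N2-N3 and C4-C1 are there on both sides of the arrow, as links of that ring in the product. The vinyl group and the chain change no bond as drawn.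

Now for the path, from the reactant end to the product end, one question at a time. Unless something else is named, an energy here is an electronic energy at B3LYP-D3(BJ)/def2-SVP in the gas phase and a barrier is counted from the complex of the two partners. The bond orders are of Wiberg's kind, in the IAO basis.

Where on the path does the transition state lie? The transition state lies at 30% of the stretch of the path in which the bonds change. What do N6-C4 and N3-C1 look like at that point? The point at 30% of the stretch of the path in which the bonds change has an electronic energy at B3LYP-D3(BJ)/def2-SVP in the gas phase of 20.9 kcal/mol above the complex of the two partners, with 2.25 Å for N6-C4 (bond order 0.24), 2.12 Å for N3-C1 (0.33).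

How high is the barrier? The calculation gives a 20.9 kcal/mol barrier above the complex of the two partners, in electronic energy at B3LYP-D3(BJ)/def2-SVP in the gas phase. Beside it stands a 25.3 kcal/mol barrier above the complex of the two partners, in electronic energy at ωB97M-V/def2-TZVP//B3LYP-D3(BJ)/def2-SVP in the gas phase.

How far have the two forming bonds come at the transition state? At the transition state the two forming bonds stand, on average, at 22% of their change in bond order; under 40% counts as early and over 60% as late, so it is early; the per cent of the stretch measures something else, the place on the way. The path runs in one stage.

Next, look again at the atoms N6, C4, N3 and C1. The point at 76% of the stretch of the path in which the bonds change has an electronic energy at B3LYP-D3(BJ)/def2-SVP in the gas phase of 17.7 kcal/mol below the complex of the two partners, with 1.80 Å for N6-C4 (bond order 0.85), 1.51 Å for N3-C1 (1.08). At 76% of that stretch the path is not yet at its end: the energy there lies 49.2 kcal/mol above the minimum at the product end of the path. The step has a -66.9 kcal/mol reaction energy between the minima at the two ends of the path, in electronic energy at B3LYP-D3(BJ)/def2-SVP in the gas phase.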